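`COC(=O)[C:6](=[CH2:4])[CH2:3][O:2][C:5]#[N:7]`

Student: How far along its path does the saddle point of this step lie, and does that go with the rest of its class?

Tutor: Start with the ring in which the bonds change: at the saddle point the reacting atoms C3, O2, C5, N7, C4 and C6 form a ring of six atoms, and they belong to this reaction: `COC(=O)[C:6](=[CH2:4])[CH2:3][O:2][C:5]#[N:7]>>COC(=O)[C:6]([CH2:4][N:7]=[C:5]=[O:2])=[CH2:3]`. The step drawn here, read from left to right, is a [3,3]-sigmatropic rearrangement of an allylic cyanate or thiocyanate to an isocyanate or isothiocyanate.

Take the reactant, `[CH2:4]=[C:6]([CH2:3][O:2][C:5]#[N:7])C(=O)OC`, atom by atom. Its carbon C6 carries three things: the ester group, a double bond to the methylene carbon C4, and a single bond to the methylene carbon C3. From C3 a single bond runs to O2, O2 is joined to C5, and C5 is joined to N7 by a triple bond, so O2 bears the cyano group. The product, `[CH2:3]=[C:6]([CH2:4][N:7]=[C:5]=[O:2])C(=O)OC`, holds the same atoms with different links. C4 is bonded to N7, and N7, C5 and O2 are linked in a chain as the isocyanate group, with a double bond on each side of C5. C3 carries no oxygen in the product and is the methylene end of a double bond to C6.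

Now the bonds, one at a time. One bond forms and one breaks. N7-C4 forms, joining the nitrogen end of the cyano group to the methylene carbon that began in the double bond. O2-C3 breaks, parting the oxygen from the other methylene carbon. The remaining four links among these six atoms change their order as drawn. C5-O2 rises to a double bond, and C3-C6 rises to a double bond. N7-C5 drops from a triple to a double bond, and C6-C4 drops to a single bond.

What else stands on the reacting atoms? There is one substituent, the ester group on C6, with its carbonyl carbon bonded directly to C6 and a methoxy group on that carbonyl carbon. The ester group keeps all its bonds in both structures. C3 and C4 each carry two hydrogens on both sides of the arrow, and C6 carries none. The question now is where between these two structures the saddle point stands.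

A bond's progress is the share made of its change in Wiberg bond order from end to end of the path; the energies, electronic, in the gas phase, at B3LYP-D3(BJ)/def2-SVP, count from the minimum at the reactant end of the path. 15.3 kcal/mol is the barrier, -32.0 kcal/mol the reaction energy. At the saddle point N7-C4 measures 2.33 Å (bond order 0.22) and O2-C3 measures 1.97 Å (bond order 0.39). The 162 steps of its class, computed alike, have a median of 38% for how far the two forming and breaking bonds have come at the saddle point, and eight of ten lie between 34% and 41%; here it is 38% on the mean: this step lies inside that span. These steps split at their median reaction energy, -29.8 kcal/mol: the more downhill half has its saddle points at a median of 36%, the other half at 40%: in this class the bonds have come less far at the saddle points of the more downhill steps; this step is of the more downhill half. Its class beside two others computed alike, in the order of their median reaction energies; each gives that median and the median of how far the bonds have come at the saddle points: 65 steps of the kind a loss of carbon dioxide from a dioxazolone to an isocyanate (the Lossen type): -46.0 kcal/mol, 45%; this step's own class, 162 steps: -29.8 kcal/mol, 38%; 71 steps of the kind a 1,3-dipolar cycloaddition of nitrous oxide to an alkene: +0.9 kcal/mol, 42%. In this step's class the bonds have come within 4 points of the class's median in eight of ten or more of the steps: so much to allow for on a next step of the class; less far the more downhill that next step is. At the more reliable ωB97M-V/def2-TZVP the median reaction energy for the 1,3-dipolar cycloaddition of nitrous oxide to an alkene would be about -5 kcal/mol in place of +0.9 kcal/mol, so over half of the steps counted for it are downhill, not uphill.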